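The first thought on seeing the structures concerns the drawn step itself, `C[C:3](C)(/[CH:1]=[CH:2]/CC#N)[O:5][C:9](C(F)(F)F)=[NH:8]>>C[C:3](C)=[CH:1][C@@H:2](CC#N)[NH:8][C:9](C(F)(F)F)=[O:5]`. As drawn, from left to right, this step is a [3,3]-sigmatropic rearrangement of an allylic imidate to an amide (the Overman type). The first thing the forecaster pictured was a single cyclic array of six atoms, O5, C3, C1, C2, N8 and C9.

The drawing supplies the rest of the starting material for that thought. In the reactant, C3 carries two methyl groups and O5, and O5 is bonded to C9. C9 bears the trifluoromethyl group and a double bond to N8. C1 and C2 are joined by a double bond, and C2 bears the cyanomethyl group. On the product side, N8-C2 forms and O5-C3 breaks. C9-O5 rises to a double bond and C3-C1 rises to a double bond. N8-C9 drops to a single bond and C1-C2 drops to a single bond.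

The forecaster reasoned that O5-C3 would loosen while N8 attacked C2 in one shift. The forecaster judged that the two methyl groups would stabilise the loosening of a bond on a tertiary carbon. The trifluoromethyl group on C9 was thought to pull electron density from the imidate carbon. The forecaster inferred that O5 would be a better leaving group, and it reasoned that N8 would be a somewhat weaker nucleophile. The forecaster concluded that these effects together would encourage a polarized transition state. The tertiary carbon should trim the barrier relative to a simple primary case, and the forecaster based its estimate of the electronic barrier on that. The breaking bond O5-C3 was expected to stretch beyond a normal single bond. The forming bond N8-C2 was expected to be still long at the saddle point. The forecaster argued that both bonds would stand at about the same stage of their change, and it concluded that the transition state would be central.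

The optimised structures allow these questions to be taken one at a time, beginning with the bond that must break. The calculation starts from an O5-C3 distance of 1.47 Å at the reactant end of the path. Next comes an O5-C3 distance of 2.08 Å at the transition state. The forecast of 2.30 Å for O5-C3 was 0.22 Å too long.

The forming bond is best traced from the other side of the path. The optimised product has an N8-C2 distance of 1.47 Å at the product end of the path. Back along the path stands an N8-C2 distance of 2.27 Å at the transition state. The forecast of 2.15 Å for N8-C2 was 0.12 Å too short, which counts as a hit.

The reacting atoms of the transition state form a ring of six atoms in a chair, lying roughly as in the chair form of cyclohexane and not as in its boat form. The next question is the electronic look of that saddle point, and a definition is needed for it. The charges are IAO charges and the bond orders are of Wiberg's kind, in the IAO basis, at B3LYP-D3(BJ)/def2-SVP. The two bonds in question stand at a bond order of 0.25 for N8-C2 at the transition state and a bond order of 0.28 for O5-C3. Around the ring the saddle point also shows a bond order of 1.41 for C9-O5 and a bond order of 1.34 for C3-C1. Beside these stand a bond order of 1.55 for N8-C9 and a bond order of 1.54 for C1-C2. N8-C2 has made 25% of its change in bond order, while O5-C3 has made 68% of its change in bond order. The forecast that both bonds would stand at about the same stage of their change does not hold: O5-C3 is further along. On average the two forming and breaking bonds stand at 46% of their change in bond order, and the calculation assigns a synchronicity of 0.54 at the transition state. The blind forecast that the transition state would be central holds: this is a central transition state.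

The motion through the saddle point adds some detail. At the transition state, N8-C2 is less advanced than O5-C3, and along the path O5-C3 changes before N8-C2. The path runs in one stage, with a single imaginary frequency of 325i cm-1. O5-C3 makes up 51% of the stretching of the two forming and breaking bonds in the imaginary mode, and N8-C2 makes up 49% of the stretching of the two forming and breaking bonds in the imaginary mode.

The energies remain, and they need their own convention. For these, unless something else is named, an energy here is an electronic energy at ωB97M-V/def2-TZVP on geometries from B3LYP-D3(BJ)/def2-SVP in the gas phase and a barrier is counted from the minimum at the reactant end of the path. The step as a whole comes to a -16.8 kcal/mol reaction energy at ωB97M-V/def2-TZVP//B3LYP-D3(BJ)/def2-SVP in the gas phase, in electronic energy, between the minima at the two ends of the path. The climb itself is the last question of this case. With the saddle point and the minima on both sides kept as optimised at B3LYP-D3(BJ)/def2-SVP, the barrier in electronic energy above the minimum at the reactant end of the path in the gas phase comes to 25.2 kcal/mol at B3LYP-D3(BJ)/def2-SVP, 34.9 kcal/mol at M06-2X/6-31G(d), 28.8 kcal/mol at PBE0-D3(BJ)/def2-TZVP, 30.4 kcal/mol at ωB97X-D/6-311+G(d,p) and 31.9 kcal/mol at ωB97M-V/def2-TZVP. The blind forecast of 24.0 kcal/mol for the barrier in electronic energy above the minimum at the reactant end of the path at ωB97M-V/def2-TZVP//B3LYP-D3(BJ)/def2-SVP in the gas phase was 7.9 kcal/mol too low.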